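Which bonds are made and which are changed in `C[C:3]#[N+:5][O-:6].c1coc([CH:2]=[O:7])n1>>C[C:3]1=[N:5][O:6][C@@H:2](c2ncco2)[O:7]1`, what does each reacting atom carry, and what barrier does the step have?

As drawn, from left to right, this step is a 1,3-dipolar cycloaddition of a nitrile oxide to a carbonyl group.

C3-O7 and O6-C2 are the two bonds to be made, and each joins one molecule to the other. No bond between the reacting atoms is broken outright. C3-N5 drops from a triple to a double bond, and O7-C2 drops to a single bond. N5-O6 is drawn as a single bond on both sides.

The nitrile oxide `C[C:3]#[N+:5][O-:6]` has a methyl group on C3, a triple bond from C3 to N5, and a single bond from N5 to O6. N5 carries a formal positive charge and O6 a formal negative charge, so the molecule as a whole is neutral.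

The aldehyde `[O:7]=[CH:2]c1ncco1` has its formyl carbon at C2, which is double-bonded to O7, carries one hydrogen and is joined to an oxazole ring. That ring has five atoms: one oxygen, one nitrogen and three carbons. The ring carbon bound to C2 stands between the ring oxygen and the ring nitrogen. The atoms of the ring carry no labels, and none of its bonds changes.

C3 is paired with O7, and O6 with C2. At the transition state the reacting atoms form a ring of five atoms.

What is new in the product `C[C:3]1=[N:5][O:6][C@@H:2](c2ncco2)[O:7]1` is a five-membered ring of C3, N5, O6, C2 and O7. C3 now bears the methyl group and O7, with a double bond to N5. C2 now bears O6, O7, its hydrogen and the oxazole ring, and it is a stereocentre, drawn in one configuration. N5 and O6 now carry no formal charge.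

In this class two molecules meet at the saddle point; level, geometries and harmonic frequencies: B3LYP-D3(BJ)/def2-SVP; ideal gases, 298.15 K, 1 atm each; barriers count from the separated molecules.

A Gibbs free energy of activation adds to the electronic barrier the changes in zero-point energy, thermal enthalpy and, times minus the temperature, entropy.

A correction of +12.4 kcal/mol leads from 8.1 kcal/mol in electronic energy to 20.5 kcal/mol in free energy.

The entropy term alone comes to +12.1 kcal/mol: at the saddle point two molecules move as one unit, and free motion has turned into vibration.

47 reactions of the class are counted: their median correction is +13.7 kcal/mol, and four of five run from +12.7 kcal/mol to +14.8 kcal/mol; here it lies under that range.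

Among these reactions a correction of +13.7 kcal/mol brought the electronic barrier to the one in free energy, within a margin of 1.1 kcal/mol, in at least four cases in five.

This reaction's own sum, 21.8 kcal/mol, misses the computed 20.5 kcal/mol by 1.3 kcal/mol: outside the margin.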